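The case is `CC(=O)OC[C:3]1=[N:7][C@H:6](C)[CH2:5]1>>CC(=O)OC[C:3](/[N:7]=[CH:6]\C)=[CH2:5]`. On the left stands a four-membered ring whose atoms run C3, N7, C6, C5 and back to C3. C3 is doubly bonded to N7 and carries the only long substituent, a methylene arm that ends in an acetate ester. N7 carries no substituent. C6 bears a methyl group and one hydrogen, and it is drawn as a stereocentre. C5 is a plain ring methylene. On the right the ring is gone, and an open chain remains. C5-C6 breaks. C5-C3 rises to a double bond, N7-C6 rises to a double bond, and C3-N7 drops to a single bond. The ester arm is drawn alike on both sides, and the methyl group stays on C6, which is a stereocentre no longer.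

As drawn, from left to right, this step is a four-electron ring opening of a 1-azetine.

How high is the saddle point between these two structures? Does that height stay put when the same geometries are taken to other levels? And where does the product end lie against the reactant?

For the energies of this step, here the level is ωB97M-V/def2-TZVP//B3LYP-D3(BJ)/def2-SVP in the gas phase, energies are told in electronic energy and a barrier is measured from the reactant at its lowest located minimum, save where something else is named. The calculation finds a 40.0 kcal/mol barrier above the reactant at its lowest located minimum, in electronic energy at ωB97M-V/def2-TZVP//B3LYP-D3(BJ)/def2-SVP in the gas phase.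

The second question calls for the levels side by side. With the saddle point and the minima on both sides kept as optimised at B3LYP-D3(BJ)/def2-SVP, the barrier in electronic energy above the reactant at its lowest located minimum in the gas phase comes to 36.4 kcal/mol at B3LYP-D3(BJ)/def2-SVP, 37.0 kcal/mol at B3LYP-D3(BJ)/6-31G(d), 39.3 kcal/mol at PBE0-D3(BJ)/def2-TZVP, 41.5 kcal/mol at ωB97X-D/def2-TZVP and 40.0 kcal/mol at ωB97M-V/def2-TZVP. Each of these values can also be read against the level of the geometries themselves, and three comparisons of that kind are available. Staying with the same functional, going from B3LYP-D3(BJ)/def2-SVP to B3LYP-D3(BJ)/6-31G(d)//B3LYP-D3(BJ)/def2-SVP, in electronic energy in the gas phase, moves the barrier, counted from the reactant at its lowest located minimum, by 0.6 kcal/mol: the two values count as about the same. With another functional and another basis set, going from B3LYP-D3(BJ)/def2-SVP to PBE0-D3(BJ)/def2-TZVP//B3LYP-D3(BJ)/def2-SVP, in electronic energy in the gas phase, raises the barrier, counted from the reactant at its lowest located minimum, by 2.9 kcal/mol. With a third functional on that basis set, going from B3LYP-D3(BJ)/def2-SVP to ωB97X-D/def2-TZVP//B3LYP-D3(BJ)/def2-SVP, in electronic energy in the gas phase, raises the barrier, counted from the reactant at its lowest located minimum, by 5.1 kcal/mol.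

That leaves the open chain on the right of the drawing. The step has a reaction energy that comes to -1.4 kcal/mol between the minima at the two ends of the path, in electronic energy at ωB97M-V/def2-TZVP//B3LYP-D3(BJ)/def2-SVP in the gas phase. The geometry's own level gives a reaction energy that comes to -5.8 kcal/mol between the minima at the two ends of the path, in electronic energy at B3LYP-D3(BJ)/def2-SVP in the gas phase.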